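Read as drawn, `Cc1cccc([C:8]#[N+:7][S-:2])c1.[CH2:9]=[CH2:4]>>Cc1cccc([C:8]2=[N:7][S:2][CH2:4][CH2:9]2)c1` places a methyl-bearing benzene ring on C8, two hydrogens on each of C9 and C4, and leaves N7 and S2 bare of substituents. As drawn, from left to right, this step is a 1,3-dipolar cycloaddition of a nitrile sulfide to an alkene. The nitrile sulfide is a chain of three atoms, C8, N7 and S2. C8 is triply bonded to N7, N7 carries the formal positive charge, and the terminal S2 carries the formal negative charge and bears no further atom. The benzene ring is attached to C8 through one ring carbon, and its methyl group stands meta to that carbon, so the methyl group is on no reacting atom and next to none. The partner is ethene: two methylene ends, C9 and C4, joined by a double bond, with no substituent on either carbon.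

The two ends of the three-atom chain, C8 and S2, are the atoms that bond to the alkene, and N7 between them gains no new partner. C8-C9 forms as a new carbon-carbon bond, and S2-C4 forms as a new sulfur-carbon bond. C9-C4 drops to a single bond, and C8-N7 changes from the triple bond of the reactant to a double bond. The bond between nitrogen and sulfur is drawn single on both sides of the arrow. Neither formal charge remains in the drawn product. What is new in that product is a five-membered ring of C8, N7, S2, C4 and C9, in which C8 bears the benzene ring and S2 is now bonded to carbon.

B3LYP-D3(BJ)/def2-SVP, gas phase, for energies, geometries and harmonic frequencies alike; in this class two molecules meet at the saddle point, and both barriers count from the separated molecules. Zero-point energy is what a molecule's vibrations keep at absolute zero; a barrier takes in its change from starting point to saddle point. This reaction's barrier: 4.0 kcal/mol in electronic energy, 5.4 kcal/mol with zero-point energy; the correction is +1.4 kcal/mol. 491 reactions counted for the class: a median correction of +1.0 kcal/mol, four in five between +0.7 kcal/mol and +1.3 kcal/mol. A margin of 0.3 kcal/mol around the electronic barrier plus 1.0 kcal/mol took in at least four in five of these reactions: keep it for a further reaction. For this reaction the sum is 5.0 kcal/mol, the computed barrier 5.4 kcal/mol: a gap of 0.4 kcal/mol, outside the margin.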